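`CC(C)=[C:3](O)[C:4]([OH:7])=[CH2:8]`

Which bonds have to be made and broken among C3, C4 and C8? Read them off the reaction as drawn: `CC(C)=[C:3](O)[C:4]([OH:7])=[CH2:8]>>[H]/[O+:7]=[C-:4]/[CH2:8][C:3](O)=C(C)C`. A carbon-carbon bond forms, a carbon-carbon bond breaks, a carbon-oxygen single bond becomes a double bond and a carbon-carbon double bond becomes a single bond: this step and the other members of its class, steps that start from one molecule, taken from a public data set and computed anew, share this pattern of bonds. The sorting looks at the changing bonds and at which of them share an atom, at nothing beyond in the molecule; the members hold up to 10 non-hydrogen atoms.

What do you have at the start? You have one open-chain diene. C8 is a methylene end, doubly bonded to C4. C4 bears the hydroxyl oxygen O7 and is joined to C3 by a single bond. C3 carries a second hydroxyl group and a double bond to an unlabelled carbon, and that carbon holds two methyl groups.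

Now, what changes? C3-C8 forms and C3-C4 breaks. C4-O7 rises to a double bond, and C4-C8 drops to a single bond. What is new in the product, then? C8 is now a methylene group between C3 and C4. C4 has O7 and C8 as its only neighbours, bears no hydrogen and carries a formal negative charge. O7, with its hydrogen, carries a formal positive charge. And at the saddle point? There, three of the four labelled atoms form a ring, and the other labelled atom lies outside it.

B3LYP-D3(BJ)/def2-SVP, gas phase, for energies, geometries and harmonic frequencies alike; in this class one molecule passes through the saddle point, and both barriers count from the minimum at the reactant end of the path. Vibrations keep half a quantum each even at absolute zero: the zero-point energy; its change on the way to the saddle point goes into the barrier. With zero-point energy the barrier of this step reads 64.5 kcal/mol, in electronic energy 66.3 kcal/mol: they differ by the correction, -1.8 kcal/mol. Over 65 counted steps of the class: a median correction of -1.9 kcal/mol, -2.5 kcal/mol to -1.4 kcal/mol for four in five; this step's correction lies inside that range. An estimate for a further step of the class: its electronic barrier with 1.9 kcal/mol taken off, give or take 0.6 kcal/mol; at least four counted steps in five bear that out. Here: 64.4 kcal/mol with the median correction, 64.5 kcal/mol by the calculation: 0.1 kcal/mol apart, inside the margin.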